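How high is the barrier of this step, and where is it counted from?

Start with the structures, since they come before any number. The reaction as drawn is `CO[c:3]1o[cH:8][cH:9][cH:4]1.C1COC([CH:6]=[O:7])O1>>CO[C@:3]12O[C@H:8]([CH:9]=[CH:4]1)[C@@H:6](C1OCCO1)[O:7]2`. In the five-membered ring on the left, C3 carries the methoxy group and stands next to the ring oxygen. C8, on the other side of that oxygen, carries a hydrogen. C6 is the aldehyde carbon, double-bonded to O7 and joined to a five-membered ring that holds two oxygens. Two bonds form, C8-C6 and C3-O7. C9-C4 rises to a double bond, while C8-C9, C4-C3 and C6-O7 each drop to a single bond. At the transition state of this exo path, the reacting atoms form a ring of six atoms.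

As drawn, from left to right, this step is a hetero-Diels-Alder reaction of a diene with a heterodienophile.

The forecaster reasoned that the methoxy group made the ring strongly electron rich and that C6 was electrophilic. Such a polar pairing should lower the barrier below that of a furan with a simple alkene. Closing a bicyclic system from an intact furan should still cost something. The forecaster reasoned that losing the stabilization of the furan ring would offset part of the gain from the new sigma bonds. It expected the bridged product to lie below the separated molecules.

Now we need energies. Unless something else is named, barriers are counted from the separated molecules and given in electronic energy, in the gas phase, at ωB97M-V/def2-TZVP//B3LYP-D3(BJ)/def2-SVP. The saddle point of this step stands at a barrier of 11.0 kcal/mol at ωB97M-V/def2-TZVP//B3LYP-D3(BJ)/def2-SVP in the gas phase, in electronic energy, above the separated molecules. The blind forecast of 21.0 kcal/mol for the barrier in electronic energy above the separated molecules at ωB97M-V/def2-TZVP//B3LYP-D3(BJ)/def2-SVP in the gas phase proved 10.0 kcal/mol too high.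

Next, move the zero to the complex of the two partners, where the step has a barrier of 15.0 kcal/mol at ωB97M-V/def2-TZVP//B3LYP-D3(BJ)/def2-SVP in the gas phase, in electronic energy, above the complex of the two partners. Counted from the complex of the two partners the barrier in electronic energy at B3LYP-D3(BJ)/def2-SVP in the gas phase is 7.4 kcal/mol higher than counted from the separated molecules. One caution: in a basis of this size each partner borrows the other's basis functions once the two are close, which lowers the complex and the transition state by a few kcal/mol against the separated molecules (basis-set superposition).

Now keep the structures and turn to the method itself. Keeping the structures of the saddle point and of the minima on both sides as B3LYP-D3(BJ)/def2-SVP gave them, the barrier in electronic energy above the separated molecules in the gas phase is 7.9 kcal/mol at B3LYP-D3(BJ)/def2-SVP, 12.7 kcal/mol at M06-2X/def2-TZVP, 9.8 kcal/mol at ωB97X-D/def2-SVP and 11.0 kcal/mol at ωB97M-V/def2-TZVP. Going from B3LYP-D3(BJ)/def2-SVP to M06-2X/def2-TZVP//B3LYP-D3(BJ)/def2-SVP, in electronic energy in the gas phase, raises the barrier, counted from the separated molecules, by 4.8 kcal/mol. In the same way, going from B3LYP-D3(BJ)/def2-SVP to ωB97X-D/def2-SVP//B3LYP-D3(BJ)/def2-SVP, in electronic energy in the gas phase, raises the barrier, counted from the separated molecules, by 1.9 kcal/mol.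

Finally, consider where the step leads. The step has a -10.4 kcal/mol reaction energy at ωB97M-V/def2-TZVP//B3LYP-D3(BJ)/def2-SVP in the gas phase, in electronic energy, between the separate, relaxed molecules of the two sides. The blind forecast of -9.0 kcal/mol for the reaction energy in electronic energy between the separate, relaxed molecules of the two sides at ωB97M-V/def2-TZVP//B3LYP-D3(BJ)/def2-SVP in the gas phase proved 1.4 kcal/mol too high, which counts as a hit. The path has a -6.5 kcal/mol reaction energy at ωB97M-V/def2-TZVP//B3LYP-D3(BJ)/def2-SVP in the gas phase, in electronic energy, between the minima at the two ends of the path. The same path carries a 1.0 kcal/mol reaction energy at B3LYP-D3(BJ)/def2-SVP in the gas phase, in electronic energy, between the minima at the two ends of the path.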